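How high is the barrier of this step? Turn to the drawing: `[Ni:4](<-[P:2](C)(C(C)(C)C)C(C)(C)C)([CH2:5][CH2:3]c1ccc(NC(CC)=O)cc1S(=O)(N1CCCCC1)=O)[Cl:1]>>[NiH:4]<-1([Cl:1])(<-[P:2](C(C)(C)C)(C)C(C)(C)C)<-[CH2:5]=[CH:3]1c1ccc(NC(CC)=O)cc1S(N1CCCCC1)(=O)=O`. The change drawn is a beta-hydride elimination at nickel. Arrows in the drawing mark atoms through which ligands lend electrons to the metal, and neighbouring carbons with arrows are held side-on as one unit. A neural network potential named OrbMol v2 yielded structures and energies. All three points were computed with paired spins, as a singlet.

What sits on the metal? At the start Ni4 holds di-tert-butylmethylphosphine and chloride. The third ligand is the alkyl chain, bonded through C5, and its neighbour C3 carries a benzene ring with a sulfonyl group leading to a piperidine ring and an amide nitrogen at another ring carbon. As drawn, Ni4-H3 forms while C3-H3 breaks; C3 joins Ni4 as part of the bound alkene. The drawing omits it, but at the start H3 and C3 are already held by Ni4, an agostic contact. On Ni4, C5 lies opposite P2 at the start and the former H3 opposite Cl1 at the end; forms with the ligands rearranged were not computed.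

The forecaster saw the drawing, the kind of step, the method and a note on the starting form, but no number. The forecaster took the start for a neutral nickel alkyl whose open site was already filled by the contact from C3-H3, with the chain folded and the hydrogen stretched away from its carbon, and it judged that only a short slide of H3 from carbon to metal remained. It reasoned that the bulky phosphine at P2 left the metal little else to hold and, competing with C5 across the metal, weakened Ni4-C5 and pushed the alkyl towards a side-on alkene. Chloride, a weak influence across the metal from the hydrogen, seemed to allow a firm Ni4-H3 bond, and its donated electrons helped the metal accept the hydride. C3 was benzylic, which activated its hydrogen and promised conjugation between the new alkene and the ring, though the sulfonyl group was expected to twist the ring, offset part of that gain and make the departing hydrogen less hydridic, while the remote amide mattered little. It judged that nickel's compact, fairly strong agostic hold steadied the start, and that this ruled out a barrier that all but vanished. It placed the transition state fairly late, with Ni4-H3 between an agostic contact and a finished hydride and nearer the hydride.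

What did the calculation find? Take the geometry first. In the reactant form C3-H3 stands at 1.24 Å. In the reactant form Ni4-C3 measures 2.10 Å. Ni4-H3 is 1.60 Å in the reactant form, 1.44 Å at the saddle point and 1.44 Å in the product form. The forecast of 1.48 Å for Ni4-H3 at the saddle point came out 0.04 Å too long. The saddle-point length of C3-H3 is left out, as the method fixes it less well. Ni4-C5 runs from 1.88 Å in the reactant form to 2.01 Å in the transition state. In the reactant form Ni4-P2 is 2.27 Å, at the saddle point 2.20 Å, in the product form 2.15 Å. In the reactant form C5-C3 is 1.47 Å, at the transition state 1.39 Å, in the product form 1.36 Å. Ni4-Cl1 reads 2.21 Å at the saddle point, against 2.17 Å in the reactant form and 2.24 Å in the product form.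

OrbMol v2 imitates ωB97M-V/def2-TZVPD; a small network trained at this level on like steps corrected the electronic energies. Zero-point energy is missing from the electronic energies, and a hydrogen moves in this step. The zero is the starting form, with gas-phase electronic energy. The step has a 2.6 kcal/mol barrier. A single initial conformer stands behind the barrier. For the barrier the forecast was 7.0 kcal/mol, 4.4 kcal/mol too high. How do the two ends compare? The end minus the start comes to 0.8 kcal/mol, and the two count as level. In one direction, forward or back, the barrier lies near the error of the method. The other steps of the cycle were not calculated.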